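The reaction as drawn is `C1C[C:1]([CH-:7][N+:5](C2CC2)=[CH2:9])=[C:3]([CH3:4])C1>>C1C/[C:1](=[CH:7]/[N:5](C2CC2)[CH3:9])[C:3](=[CH2:4])C1`: H4-C4 breaks and H4-C9 forms. The step drawn here, read from left to right, is a [1,6] shift of hydrogen from a methyl group, cis to the dipole on the far carbon of the vinyl group, to the methylene end of a vinyl azomethine ylide, giving an N-methyl-1-aminodiene.

Let us look at what surrounds those atoms. The ring drawn here has five carbon atoms. C4 is a methyl carbon on C3, and C3 is double-bonded to C1. C1 carries C7, which bears the formal negative charge, and C7 is joined to N5, which bears the formal positive charge. N5 also holds a cyclopropyl group and is double-bonded to C9, a methylene carbon. The hydrogen H4 has to travel from C4 to C9. In the same step, C4-C3 rises to a double bond, C1-C7 rises to a double bond, C3-C1 drops to a single bond and N5-C9 drops to a single bond. The product is drawn with no formal charges.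

So we have questions for the board. How far has each bond to hydrogen come at the transition state? What is happening in the skeleton at that point? What does H4 carry on its way across?

We begin with the ends of the path: the calculation has H4-C4 at 1.11 Å at the reactant end of the path, and H4-C9 at 1.10 Å at the product end of the path. The transition state then has H4-C9 at 1.51 Å and H4-C4 at 1.29 Å at the transition state.

For progress we need a scale, and charges are IAO charges and bond orders are Wiberg bond orders in the IAO basis, at B3LYP-D3(BJ)/def2-SVP. On that scale, H4-C9 has made 34% of its change in bond order at the transition state, and H4-C4 has made 37% of its change in bond order. H4-C4 and H4-C9 are about equally far along at the transition state, and the structure has a synchronicity of 0.97 at the transition state. The saddle point is early, and the path has a single stage.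

Now the skeleton. Among the bonds drawn single in the reactant, we find a bond order of 1.28 for C4-C3 at the transition state and a bond order of 1.38 for C1-C7. Among those drawn double, we find a bond order of 1.42 for C3-C1 and a bond order of 1.21 for N5-C9.

As for the travelling atom, the calculation has H4 with a charge of 0.13 e at the reactant end of the path and H4 with a charge of 0.14 e at the transition state.

How high is the pass, and where does the step end? Here, unless something else is named, barriers are counted from the reactant at its lowest located minimum and given in electronic energy, in the gas phase, at ωB97M-V/def2-TZVP//B3LYP-D3(BJ)/def2-SVP. The climb comes out as a 7.7 kcal/mol barrier above the reactant at its lowest located minimum, in electronic energy at ωB97M-V/def2-TZVP//B3LYP-D3(BJ)/def2-SVP in the gas phase. The step closes with a -27.1 kcal/mol reaction energy between the reactant and the product, each at its lowest located minimum, in electronic energy at ωB97M-V/def2-TZVP//B3LYP-D3(BJ)/def2-SVP in the gas phase.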